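What sits on the reacting atoms, as drawn? The azide `CS(=O)(=O)[N:3]=[N+:1]=[N-:2]` has three nitrogens in a row: N3 carries the methylsulfonyl group, N1 stands in the middle, and N2 is the bare terminal atom. The alkene `COC[CH:4]=[C:8](C)C` has its double bond between C4 and C8. C4 carries one hydrogen and a methoxymethyl arm, and C8 carries two methyl groups. Each end of the azide has different neighbours, and so does each end of the alkene, and nothing in the drawing says which end meets which.

Two orientations are open, and they have to be kept apart with care. On the path named methyl-bearing carbon at terminal nitrogen, N3-C4 and N2-C8 are the new bonds: `CS(=O)(=O)[N:3]=[N+:1]=[N-:2].COC[CH:4]=[C:8](C)C>>COC[C@@H:4]1[N:3](S(C)(=O)=O)[N:1]=[N:2][C:8]1(C)C`. On the path named methyl-bearing carbon at substituted nitrogen, N3-C8 and N2-C4 are the new bonds: `CS(=O)(=O)[N:3]=[N+:1]=[N-:2].COC[CH:4]=[C:8](C)C>>COC[C@@H:4]1[N:2]=[N:1][N:3](S(C)(=O)=O)[C:8]1(C)C`. Either way two bonds form, and N3, N1, N2, C4 and C8 end up in a ring of five atoms. The sulfonyl-bearing nitrogen is bonded to C4 in one product and to C8 in the other.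

What would one expect from the structures alone? A blind forecaster reasoned that the sulfonyl group would pull density out of the azide. It reasoned that the alkene would donate from its highest occupied orbital into the lowest empty orbital of the azide. The forecaster judged that C4 would be the donor end and that C8 would carry the positive charge with help from its two methyl groups. The forecaster thought that N2 would be the nitrogen open to attack and that N3 would close onto the positive carbon. It reasoned that N2 on C4 and N3 on C8 would suit the charges in both new bonds. The forecaster thought that the two methyl groups on C8 would stand in the way of N3, but it judged that this would weigh less than the electronic drawback of the other orientation. The forecaster expected that the methyl-bearing carbon at substituted nitrogen path would have the lower barrier.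

Unless something else is named, an energy here is an electronic energy at ωB97M-V/def2-TZVP on geometries from B3LYP-D3(BJ)/def2-SVP in the gas phase, and a barrier is counted from the separated molecules. The blind forecast that the methyl-bearing carbon at substituted nitrogen path would have the lower barrier does not hold: the barrier in electronic energy above the separated molecules at ωB97M-V/def2-TZVP//B3LYP-D3(BJ)/def2-SVP in the gas phase on the methyl-bearing carbon at substituted nitrogen path, 17.0 kcal/mol, and that on the methyl-bearing carbon at terminal nitrogen path, 17.4 kcal/mol, are about the same.

The next thing to know concerns the new bonds at each transition state, and here the bond orders are of Wiberg's kind, in the IAO basis, at B3LYP-D3(BJ)/def2-SVP. N3-C4 stands at 31% of its change in bond order at the transition state of the methyl-bearing carbon at terminal nitrogen path, and N2-C8 stands at 40% of its change in bond order. And the pair? On average the two forming bonds stand at 35% of their change in bond order. The same two questions now go to the other orientation. N3-C8 stands at 24% of its change in bond order at the transition state of the methyl-bearing carbon at substituted nitrogen path, and N2-C4 stands at 36% of its change in bond order. For the pair, on average the two forming bonds stand at 30% of their change in bond order. Where do these saddle points stand along the reaction? The transition state is early in both paths.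

A sceptic must now ask whether the two barriers can be told apart at all. The barrier in electronic energy above the separated molecules at ωB97M-V/def2-TZVP//B3LYP-D3(BJ)/def2-SVP in the gas phase of the methyl-bearing carbon at terminal nitrogen path and that of the methyl-bearing carbon at substituted nitrogen path lie 0.4 kcal/mol apart, which counts as about the same. The methyl-bearing carbon at substituted nitrogen path and the methyl-bearing carbon at terminal nitrogen path lie too close to name a winner.

What, then, sets the two transition states apart? One quantity to inspect is the synchronicity. The synchronicity at the transition state of the methyl-bearing carbon at substituted nitrogen path, 0.80, is smaller than that at the transition state of the methyl-bearing carbon at terminal nitrogen path, 0.87. And the two ring products, what separates them in energy? The reaction energy in electronic energy between the separate, relaxed molecules of the two sides at ωB97M-V/def2-TZVP//B3LYP-D3(BJ)/def2-SVP in the gas phase on the methyl-bearing carbon at substituted nitrogen path, -34.1 kcal/mol, and that on the methyl-bearing carbon at terminal nitrogen path, -34.7 kcal/mol, are about the same. A last question: what do the energies from the geometry optimisation say? The barrier in electronic energy above the separated molecules at B3LYP-D3(BJ)/def2-SVP in the gas phase on the methyl-bearing carbon at terminal nitrogen path, 8.0 kcal/mol, is lower than that on the methyl-bearing carbon at substituted nitrogen path, 9.3 kcal/mol.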